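`CC[N:9]=[N+:5]=[N-:7].CCOC(=O)C[C:1]#[CH:3]>>CCOC(=O)C[c:1]1[n:7][n:5][n:9](CC)[cH:3]1`

`CC[N:9]=[N+:5]=[N-:7].FC(F)(F)OC[C:1]#[CH:3]>>CC[n:9]1[n:5][n:7][c:1](COC(F)(F)F)[cH:3]1`

The two reactions drawn here belong to one class: read from left to right, each is a 1,3-dipolar cycloaddition of an azide to an alkyne.

Both reactions start from the same azide, ethyl azide, a chain of three nitrogen atoms: N9 carries the ethyl group, N5 in the middle bears a formal positive charge, and N7 at the end bears a formal negative charge. Both also use a terminal alkyne, whose triple bond joins C3, which carries a hydrogen, to C1, which carries a methylene carbon. Two bonds form, N9-C3 and N7-C1, and no bond is drawn as breaking. N9-N5, N5-N7 and C3-C1 stay in place as bonds of the new ring. The one group that is changed stands on the methylene carbon. In the ethoxycarbonyl member this carbon bears an ethoxycarbonyl group, attached through its carbonyl carbon; in the trifluoromethoxy member it bears a trifluoromethoxy group, attached through its oxygen. The methylene carbon lies between this group and C1, so the changed group sits on no atom that gains a bond and next to none, but further off. Each product is a triazole, a five-membered ring of three nitrogen and two carbon atoms. Around it run N9, N5, N7, C1 and C3; the ethyl group remains on N9, C3 keeps its hydrogen, and C1 carries the methylene carbon with the group of its member.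

For either member a barrier is the height above the separated molecules; a gap is called only where it is larger than 1.0 kcal/mol; one set of geometries, from B3LYP-D3(BJ)/def2-SVP, serves both levels; the kind of energy and the medium stay the same throughout: electronic energy, in the gas phase.

The barriers at B3LYP/def2-SVP are 19.4 kcal/mol for the ethoxycarbonyl member and 16.5 kcal/mol for the trifluoromethoxy member; between the two lies a gap of 2.9 kcal/mol, the trifluoromethoxy member being the lower.

The ethoxycarbonyl member comes to a barrier of 13.9 kcal/mol at B3LYP-D3(BJ)/def2-SVP, the trifluoromethoxy member to one of 11.1 kcal/mol, a gap of 2.8 kcal/mol with the trifluoromethoxy member as the lower.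

The ethoxycarbonyl member's barrier moves by -5.5 kcal/mol from B3LYP/def2-SVP to B3LYP-D3(BJ)/def2-SVP, the trifluoromethoxy member's by -5.4 kcal/mol: the gap (the trifluoromethoxy member's barrier less the ethoxycarbonyl member's) goes from -2.9 kcal/mol to -2.8 kcal/mol and so moves by 0.1 kcal/mol.

Across 420 counted pairs of 327 reactions in this class, the same change of level moves a barrier by 6.4 kcal/mol in the median and a pair's gap by 0.6 kcal/mol, sizes without sign; eight of ten gaps move by 1.4 kcal/mol or less; 213 of the pairs have a gap that is called at B3LYP/def2-SVP: at B3LYP-D3(BJ)/def2-SVP the order is kept in 163 of these, turned round in 7 and too close to call in 43; this pair is one of those counted.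

Turning to a further pair of the class, the gap at B3LYP/def2-SVP carries over to B3LYP-D3(BJ)/def2-SVP as it is, within 1.4 kcal/mol in eight cases of ten; a barrier by itself moves by 6.4 kcal/mol in the median, at least twice as far as a gap (0.6 kcal/mol); what is counted is what the change of level does to a pair's gap, not the error of either level.

This pair's own move of the gap, 0.1 kcal/mol, lies within the 1.4 kcal/mol that covers eight cases of ten; the pair's order holds: the trifluoromethoxy member has the lower barrier at B3LYP/def2-SVP and at B3LYP-D3(BJ)/def2-SVP.

How often such an estimate holds was counted on some computed cases of the class; for further cases it may hold less often.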